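`CO[C:8]1=[CH:11][C@@H:4]2[C:5](=O)[O:10][C@H:1]1[C:3](C)=[C:6]2OC>>CO[c:8]1[cH:11][cH:4][c:6](OC)[c:3](C)[cH:1]1.O=[C:5]=[O:10]`

`CO[C:8]1=[CH:11][C@H:4]2[C:5](=O)[O:10][C@@H:1]1[C:3](C)=[C:6]2Br>>CO[c:8]1[cH:11][cH:4][c:6](Br)[c:3](C)[cH:1]1.O=[C:5]=[O:10]`

As drawn, from left to right, either reaction is a retro-Diels-Alder loss of carbon dioxide from the bicyclic adduct of a 2-pyrone and an alkyne.

The group on C6 is the one change: a methoxy group in the methoxy member, a bromo group in the bromo member. The connections of the other atoms are shared. Each starting molecule is a bridged bicycle with C1 and C4 as its bridgeheads. Three two-atom bridges run between them: C8 and C11, joined by a double bond; C3 and C6, joined by a double bond; and the ester link of C5 and O10. C8 carries a methoxy group in both members, and C3 carries a methyl group.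

Two bonds break in both reactions, C4-C5 and C1-O10, and no new bond forms between atoms that were apart. O10-C5 rises to a double bond, and that bridge leaves as carbon dioxide. The six carbons that remain, C1, C3, C6, C4, C11 and C8, already form a ring, and it ends as a benzene ring. C6 is bonded to C4, one end of a breaking bond, and neither breaking bond touches C6 itself. The changed group therefore sits on an atom next to a reacting atom. The products are carbon dioxide and a benzene ring with a methoxy group on C8, a methyl group on C3 and, on C6, the group of its member.

A barrier means, for both members, the height above the reactant at its lowest located minimum; the numbers compared are barriers at B3LYP-D3(BJ)/def2-SVP in the gas phase; both kinds of energy are computed on one set of geometries, optimised at B3LYP-D3(BJ)/def2-SVP, with the harmonic frequencies from there; which barrier is the lower is said only for gaps over 1.0 kcal/mol; the free energies are for 298.15 K, each molecule taken as an ideal gas at 1 atm.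

The methoxy member's barrier stands at 12.6 kcal/mol and the bromo member's at 17.9 kcal/mol in electronic energy: the methoxy member has the lower barrier, by 5.3 kcal/mol.

In free energy the barrier is 10.9 kcal/mol for the methoxy member and 15.6 kcal/mol for the bromo member, a gap of 4.7 kcal/mol with the methoxy member as the lower.

Going from electronic energy to free energy, the barrier of the methoxy member moves by -1.7 kcal/mol, that of the bromo member by -2.3 kcal/mol; the gap between the two, counted as the bromo member's barrier less the methoxy member's, changes from +5.3 kcal/mol to +4.7 kcal/mol, by 0.6 kcal/mol.

Taking the counted pairs of the class together, 329 pairs of 247 reactions, the same change of the kind of energy moves a barrier by 1.9 kcal/mol in the median and a pair's gap by 0.2 kcal/mol, sizes without sign; eight of ten gaps move by 0.4 kcal/mol or less; the order that is called in electronic energy, in 129 pairs, stands in free energy in 103, is turned round in none and is too close to call in 26; the class's count takes in this pair too.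

Turning to a further pair of the class, the gap in electronic energy carries over to free energy as it is, within 0.4 kcal/mol in eight cases of ten; against a gap's 0.2 kcal/mol, a barrier's own median move is 1.9 kcal/mol: twice as much or more; none of these numbers says how accurate the harmonic treatment is.

For this pair the gap's move is 0.6 kcal/mol: beyond the 0.4 kcal/mol that covers eight cases of ten; the methoxy member has the lower barrier in electronic energy and in free energy alike: the order holds.

How often such an estimate holds was counted on some computed cases of the class; for further cases it may hold less often.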